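Let us stand at the reactant end of the path, with the two partners in front of you. The reaction as drawn is `[CH:5]#[N+:7][CH2-:6].CC(C)(C)[C:4]#[CH:1]>>CC(C)(C)[C:4]1=[CH:1][CH2:6][N:7]=[CH:5]1`.

Take the left-hand partner, `[CH:5]#[N+:7][CH2-:6]`, and read it as a chain of three heavy atoms: C5, N7 and C6. C5 carries one hydrogen and is tied to N7 by a triple bond. N7 bears the formal plus charge. C6 is a methylene end, and it bears the formal minus charge. Now take the other partner, `[CH:1]#[C:4]C(C)(C)C`. This is an alkyne with a triple bond between C4 and C1: C1 carries a hydrogen, and C4 carries a tert-butyl group.

As drawn, from left to right, this step is a 1,3-dipolar cycloaddition of a nitrile ylide to an alkyne.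

Now read across the arrow. The right-hand side, `CC(C)(C)[C:4]1=[CH:1][CH2:6][N:7]=[CH:5]1`, holds a five-membered ring. Walk round it atom by atom: C4 to C1, C1 to C6, C6 to N7, N7 to C5, and C5 back to C4. Two bonds form, C5-C4 and C6-C1, and no bond is drawn as breaking. Mind which end goes where: the carbon C5 with its hydrogen is joined to the carbon bearing the tert-butyl group, and the methylene carbon C6 is joined to the carbon C1 with its hydrogen. In the drawn ring, C4 and C1 share a double bond, as do C5 and N7, and neither N7 nor C6 carries a formal charge any more.

Now you need a common footing for the numbers. The setting, unless another is named: electronic energy, B3LYP-D3(BJ)/def2-SVP, the gas phase, with a barrier measured from the complex of the two partners. The bond orders are of Wiberg's kind, in the IAO basis.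

Where does the transition state lie? The transition state comes at 27% of the stretch of the path in which the bonds change.

Put your eye on the two pairs of atoms that are to be joined, C5 with C4 and C6 with C1. 25% of the way along the stretch of the path in which the bonds change, the electronic energy at B3LYP-D3(BJ)/def2-SVP in the gas phase lies 11.3 kcal/mol above the complex of the two partners; C5-C4 measures 2.53 Å (bond order 0.19), C6-C1 measures 2.43 Å (0.21).

How high is the barrier? The calculation puts it at an 11.3 kcal/mol barrier above the complex of the two partners, in electronic energy at B3LYP-D3(BJ)/def2-SVP in the gas phase. Right beside it stands a 12.2 kcal/mol barrier above the complex of the two partners, in electronic energy at ωB97M-V/def2-TZVP//B3LYP-D3(BJ)/def2-SVP in the gas phase.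

And is this transition state early or late? Early or late is judged here by the bond orders: on average the two forming bonds have come 20% of their way at the transition state (early under 40%, late over 60%), which makes it early; the place on the way, in per cent of the stretch, is a second measure. Along the path the bonds change in one stage.

Now go on along the path, and stay with C5-C4 and C6-C1. 98% of the way along the stretch of the path in which the bonds change, the electronic energy at B3LYP-D3(BJ)/def2-SVP in the gas phase lies 72.2 kcal/mol below the complex of the two partners; C5-C4 measures 1.64 Å (bond order 0.99), C6-C1 measures 1.58 Å (0.99). From the point at 98% of that stretch the energy has 15.5 kcal/mol yet to fall to the minimum at the product end of the path. For the step as a whole, the calculation gives a reaction energy of -87.7 kcal/mol between the minima at the two ends of the path, in electronic energy at B3LYP-D3(BJ)/def2-SVP in the gas phase.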